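`[CH:2]#[N+:7][O-:6].C[C:8](C)=[CH:4]Cl`

Question: how high is the barrier when this nitrile oxide adds across this chlorinated alkene, and how far does that barrier differ from one set of surroundings to the next?

In the nitrile oxide, C2 carries a single hydrogen and is drawn triple-bonded to N7. N7 bears a formal positive charge, and O6, bonded to N7 on its other side, bears a formal negative charge. In the alkene, C8 carries two methyl groups and C4 carries one hydrogen and the chlorine, and these two carbons share the double bond. The reaction as drawn is `[CH:2]#[N+:7][O-:6].C[C:8](C)=[CH:4]Cl>>C[C:8]1(C)[O:6][N:7]=[CH:2][C@H:4]1Cl`.

The two ends of the nitrile oxide are C2 and O6, and the two carbons of the alkene carry different groups, so two pairings of the ends can be drawn. This reaction has the pairing in which C2 is joined to the chlorine-bearing C4 and O6 is joined to C8, the carbon with the two methyl groups. Two bonds form, C2-C4 and O6-C8, and no atom leaves: every atom of both reactants is found in the product.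

The product is a ring of five atoms, which runs C8, O6, N7, C2, C4 and back to C8. C8 keeps both methyl groups, C4 keeps its chlorine and hydrogen and is drawn as a stereocentre, and C2 keeps its hydrogen. N7 and O6 carry no formal charge in the product, and N7 is drawn double-bonded to C2.

At the saddle point, the reacting atoms form a ring of five atoms, and both new bonds belong to this one step.

No structure was relaxed in a solvent: each number there rests on single points at the gas-phase geometries and is set against the gas phase; energies are electronic, at B3LYP-D3(BJ)/def2-SVP, the barrier counted from the complex of the two partners; 0.5 kcal/mol or less counts as about the same.

For this addition the calculation gives a barrier of 19.1 kcal/mol in the gas phase.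

In the conductor-like model acetonitrile lowers the barrier by 0.6 kcal/mol and toluene lowers it by 0.3 kcal/mol: the second counts as about the same as in the gas phase.

In SMD acetonitrile lowers the barrier by 1.3 kcal/mol and toluene lowers it by 0.6 kcal/mol.

The two continuum models part most for acetonitrile: SMD gives a barrier 0.7 kcal/mol lower than the conductor-like model.

Charges are IAO charges.

The labelled atoms are C2, N7 and O6 of the nitrile oxide and C4 and C8 of the alkene, and at them C2-C4 and O6-C8 form, C4-C8 drops to a single bond, and C2-N7 is drawn triple in the reactant and double in the product.

At the transition state the labelled atoms bear 0.18 e less charge, signs aside, than at the reactant end of the path.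

Of every 100 steps computed alike whose labelled atoms bear over 0.10 e less charge, signs aside, at the transition state, acetonitrile in the conductor-like model lowers the barrier in 31, leaves it about the same in 37 and raises it in 32: this step is one of the 31 with the lower barrier; in SMD acetonitrile lowers this step's barrier.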